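In `COC(=O)Oc1cccc([C:4]#[N+:5][S-:6])c1.Br[C:3]#[CH:8]>>COC(=O)Oc1cccc(-[c:4]2[n:5][s:6][cH:8][c:3]2Br)c1`, the bonds that have to be made are C4-C3 and S6-C8. The step drawn here, read from left to right, is a 1,3-dipolar cycloaddition of a nitrile sulfide to an alkyne.

The left side holds two molecules. One is the nitrile sulfide: C4 is triple-bonded to N5, N5 carries a formal positive charge, and S6, bound to N5, carries a formal negative charge. C4 is attached to a benzene ring, and that ring carries, meta to this attachment, a methyl carbonate group: a ring-bound oxygen, a carbonyl carbon and a methoxy group. The other molecule is bromoacetylene, in which a triple bond joins C3 to C8; C3 carries the bromine and C8 the single hydrogen. The right side holds one molecule, with no formal charges. Its new ring is an isothiazole with five members: one sulfur, one nitrogen and three carbon atoms. Going round, this ring runs C4, N5, S6, C8, C3 and back to C4. The new bond C4-C3 joins the carbon bearing the benzene ring to the carbon bearing bromine, and the new bond S6-C8 joins sulfur to the carbon bearing hydrogen. C4-N5 and C3-C8, each drawn as a triple bond on the left, are drawn on the right as ring bonds of the isothiazole.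

The comparison is of electronic energies in the gas phase; by reaction energy is meant the difference between the separate, relaxed molecules of the two sides; the geometries come from B3LYP-D3(BJ)/def2-SVP and stay the same at both levels. This step's reaction energy reads -83.5 kcal/mol at B3LYP-D3(BJ)/def2-SVP and -90.9 kcal/mol at ωB97M-V/def2-TZVP: a shift of -7.4 kcal/mol. In this class, with 396 steps counted, the shift has its median at -6.5 kcal/mol; -8.3 kcal/mol to -4.7 kcal/mol holds eight of ten; this step, one of those counted, lies inside that span. For a further step in this class, the class's rule gives its reaction energy at ωB97M-V/def2-TZVP as the one at B3LYP-D3(BJ)/def2-SVP less 6.5 kcal/mol, with a margin of 1.8 kcal/mol (how far the span above reaches from its median); the margin is on the shift between the two levels alone, not on how accurate either level is. On this step: -83.5 kcal/mol less 6.5 kcal/mol gives -90.0 kcal/mol; at ωB97M-V/def2-TZVP the calculation gives -90.9 kcal/mol; 0.9 kcal/mol apart, inside the margin.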